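`COC(=O)[N-:1][N+:6](C)=[CH2:4].Fc1ccc([C:5]#[CH:7])cc1`

Three groups sit on the reacting atoms as drawn: a methoxycarbonyl group on N1, a methyl group on N6 and a para-fluorophenyl group on C5; the reaction is `COC(=O)[N-:1][N+:6](C)=[CH2:4].Fc1ccc([C:5]#[CH:7])cc1>>COC(=O)[N:1]1[N:6](C)[CH2:4][C:5](c2ccc(F)cc2)=[CH:7]1`.

The step drawn here, read from left to right, is a 1,3-dipolar cycloaddition of an azomethine imine to an alkyne.

In the azomethine imine, C4 is a methylene end with two hydrogens, joined by a double bond to N6. N6 bears a formal positive charge, and N1, joined to it by a single bond, bears a formal negative charge. In the alkyne, C5 and C7 share the triple bond, and C7 is the terminal carbon, with one hydrogen. The fluorine stands para to C5 on the benzene ring. The new bond C4-C5 forms between the methylene end and the alkyne carbon that bears the aryl group. The new bond N1-C7 forms between the anionic nitrogen and the terminal alkyne carbon. C4-N6 drops to a single bond, and C5-C7 drops to a double bond. The product has a five-membered ring made up of N1, N6, C4, C5 and C7, and it carries no formal charge on either nitrogen.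

The barriers told here are electronic energies, all at B3LYP-D3(BJ)/def2-SVP; a solvent model enters by single points alone, on the geometries optimised in the gas phase; as its zero a barrier has the separated molecules. This step's barrier is 2.3 kcal/mol in the gas phase and 4.8 kcal/mol in a conductor-like polarizable continuum model of toluene: the change of medium shifts the barrier by +2.5 kcal/mol. Across the 187 steps counted in this class, this change of medium moves the barrier by +1.7 kcal/mol in the median; +1.0 kcal/mol to +3.0 kcal/mol covers eight of ten steps; this step, itself counted, lies within that span. Should a further step of the class come up, add 1.7 kcal/mol to the value in the gas phase, and the result estimates that step's barrier in the conductor-like model of toluene, plus or minus 1.3 kcal/mol, the farthest that the span runs from its median; the margin speaks of the shift alone and leaves open whether the continuum model is right; at 1.3 kcal/mol the margin is over half of the median's 1.7 kcal/mol: the rule says which way the barrier shifts rather than how far. This step's barrier by the rule is 2.3 kcal/mol plus 1.7 kcal/mol, which is 4.0 kcal/mol, beside 4.8 kcal/mol computed in the conductor-like model of toluene, and that leaves 0.8 kcal/mol, inside the margin; without the 1.7 kcal/mol of the rule the gap is 2.5 kcal/mol.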